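`CC[C:9]#[N+:8][CH2-:5].C[Se][CH:1]=[CH2:2]>>CC[C:9]1=[N:8][CH2:5][CH2:2][C@@H:1]1[Se]C`

`CC[C:9]#[N+:8][CH2-:5].FC(F)(F)C(F)(F)[CH:1]=[CH2:2]>>CC[C:9]1=[N:8][CH2:5][CH2:2][C@@H:1]1C(F)(F)C(F)(F)F`

Taken from left to right as drawn, each of the two reactions is a 1,3-dipolar cycloaddition of a nitrile ylide to an alkene.

The nitrile ylide on the left-hand side is the same in both reactions: C9 bears an ethyl group and is triply bonded to N8, which carries a formal positive charge, and N8 is joined to C5, a methylene end with a formal negative charge. Its partner in each member is an alkene whose double bond joins C1 and C2, with C2 a terminal methylene and C1 bearing one hydrogen and the varied group. On the right-hand side of each member stands one neutral molecule, a five-membered ring. Its ring atoms, in sequence, are C9, N8, C5, C2 and C1. The right-hand side has two bonds that the left-hand side lacks, C9-C1 and C5-C2. C1-C2 drops to a single bond. The triple bond at C9 appears as the ring double bond to N8, and the formal charges are gone. The one group that is changed stands on C1: a methylseleno group, attached through selenium, in the methylseleno member, and a pentafluoroethyl group, attached through its difluoromethylene carbon, in the pentafluoroethyl member. On the left-hand side this group sits on an atom of the double bond; on the right-hand side it sits on that same atom, a ring carbon joined to C9 and C2.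

Either member's reaction energy is a difference between the separate, relaxed molecules of the two sides: right-hand side less left-hand side; structures are not part of the comparison: reactants and products are those optimised at B3LYP-D3(BJ)/def2-SVP for both levels; two reaction energies within 1.0 kcal/mol of each other are too close to call; otherwise the more negative one is named as the lower; the reaction energies compared are electronic ones, for the gas phase.

The reaction energies at B3LYP-D3(BJ)/def2-SVP are -74.0 kcal/mol (the methylseleno member) and -75.7 kcal/mol (the pentafluoroethyl member); the pentafluoroethyl member's reaction energy is the lower of the two, by 1.7 kcal/mol.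

At ωB97M-V/def2-TZVP, -79.5 kcal/mol is computed as the reaction energy of the methylseleno member, -80.1 kcal/mol as that of the pentafluoroethyl member; neither is named as the lower, since 0.6 kcal/mol is too close to call.

On paper, the pentafluoroethyl member's reaction forwards and the methylseleno member's backwards add up to an exchange, whose energy is the pentafluoroethyl member's reaction energy less the methylseleno member's.

The methylseleno member's reaction energy shifts by -5.5 kcal/mol between B3LYP-D3(BJ)/def2-SVP and ωB97M-V/def2-TZVP; the pentafluoroethyl member's shifts by -4.4 kcal/mol; that takes the difference from -1.7 kcal/mol to -0.6 kcal/mol: a change of 1.1 kcal/mol.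

For 328 counted pairs from 315 reactions of the class, the median shift of a reaction energy is 6.4 kcal/mol in size, the median change of a difference 0.5 kcal/mol; eight in ten differences change by 1.1 kcal/mol or less; 225 pairs can be ranked at B3LYP-D3(BJ)/def2-SVP, and at ωB97M-V/def2-TZVP the ranking is unchanged in 201, reversed in none and lost, as too close, in 24; this pair is one of the pairs counted for the class.

Looking ahead to the next pair of this class, the difference at ωB97M-V/def2-TZVP can be put equal to the one at B3LYP-D3(BJ)/def2-SVP, a rule that is off by 1.1 kcal/mol or less eight times out of ten; the lower member stays the lower in 201 of 225 pairs that can be ranked; one reaction energy alone shifts by 6.4 kcal/mol in the median, at least double the 0.5 kcal/mol of a difference; the accuracy of either level is not what these counts test.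

For this pair the rule is off by 1.1 kcal/mol, a miss within the 1.1 kcal/mol that covers eight pairs in ten; the pentafluoroethyl member lies lower at B3LYP-D3(BJ)/def2-SVP, while at ωB97M-V/def2-TZVP no lower member can be named.

How often such an estimate holds was counted on some computed cases of the class; for further cases it may hold less often.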